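Nitrous oxide can add to this alkene in two orientations: which end goes to which carbon, and how high is the barrier each way?

Let us start with what is drawn. The alkene is `C/[CH:9]=[CH:4]/C1CCCC1`: C9 carries a methyl group, C4 carries a cyclopentyl ring, and each of these two carbons also carries one hydrogen. Its partner is `[N-:8]=[N+:3]=[O:7]`, a chain of three atoms with N8 at one end, N3 in the centre and O7 at the other end.

Each end of that chain has to bond to one alkene carbon, and C4-C9 drops to a single bond. O7-N3 drops to a single bond as well. A five-membered ring closes, and there are two ways round. On path 2, O7-C4 and N8-C9 form: `[N-:8]=[N+:3]=[O:7].C/[CH:9]=[CH:4]/C1CCCC1>>C[C@H:9]1[N:8]=[N:3][O:7][C@@H:4]1C1CCCC1`. On path 1, O7-C9 and N8-C4 form: `[N-:8]=[N+:3]=[O:7].C/[CH:9]=[CH:4]/C1CCCC1>>C[C@@H:9]1[O:7][N:3]=[N:8][C@H:4]1C1CCCC1`. In the path 2 product the methyl-bearing carbon is joined to N8 and the cyclopentyl-bearing carbon to O7. In the path 1 product these places are swapped.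

What would one expect from the structures alone? The forecaster reasoned that the filled orbital of the alkene would feed into the empty orbital of nitrous oxide. It reasoned that this empty orbital would have its largest lobe on N8, and it judged that N8 would be the electrophilic end. The forecaster thought that a cyclopentyl ring would be a slightly better donor than a methyl group. It expected the filled orbital to lean a little toward C9, and it judged that C9 would be the better partner for N8. The forecaster argued that the cyclopentyl ring would sit more comfortably on the carbon at the oxygen end. The forecaster expected that path 2 would have the lower barrier.

The level is ωB97M-V/def2-TZVP//B3LYP-D3(BJ)/def2-SVP in the gas phase, the energies are given in electronic energy and a barrier is counted from the separated molecules, unless something else is named. On the barriers, the blind forecast that path 2 would have the lower barrier does not hold: the barrier in electronic energy above the separated molecules at ωB97M-V/def2-TZVP//B3LYP-D3(BJ)/def2-SVP in the gas phase on path 1, 28.4 kcal/mol, and that on path 2, 28.1 kcal/mol, are about the same. In the calculation, the barrier in electronic energy above the separated molecules at ωB97M-V/def2-TZVP//B3LYP-D3(BJ)/def2-SVP in the gas phase of path 2 and that of path 1 lie 0.3 kcal/mol apart, which counts as about the same, and path 2 and path 1 lie too close to name a winner.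

What do the two transition states look like? Bond orders are Wiberg bond orders in the IAO basis and charges are IAO charges, at B3LYP-D3(BJ)/def2-SVP. In each of them the reacting atoms form a ring of five atoms. O7-C4 has covered 34% of the way to its product bond order at the transition state of path 2, and N8-C9 has covered 44% of the way to its product bond order. O7-C9 has covered 34% of the way to its product bond order at the transition state of path 1, and N8-C4 has covered 44% of the way to its product bond order. And where do these saddle points stand along their paths? The transition state is early in both paths.

Now look at the alkene carbons, remembering that O7 meets C4 on path 2 and C9 on path 1. Path 2 has C4 with a charge of -0.06 e at the transition state of path 2 beside C9 with a charge of -0.11 e. Path 1 has C9 with a charge of -0.05 e at the transition state of path 1 beside C4 with a charge of -0.12 e. At the two ends of the chain, the two paths are about the same in the charge on O7 and the charge on N8, all at the transition state.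

What about the two products? For these, the calculation finds that the reaction energy in electronic energy between the separate, relaxed molecules of the two sides at ωB97M-V/def2-TZVP//B3LYP-D3(BJ)/def2-SVP in the gas phase on path 1, -14.6 kcal/mol, and that on path 2, -14.7 kcal/mol, are about the same. It also supplies a second pair of barriers: the barrier in electronic energy above the separated molecules at B3LYP-D3(BJ)/def2-SVP in the gas phase on path 1, 22.8 kcal/mol, and that on path 2, 22.3 kcal/mol, are about the same.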